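A: On seeing the structures, the forecaster thought of a four-centre shift. The reactant is `CCCN(O)N=O`, and the products are `C=NO` and `CCN=O`.

B: Read me the bonds off the drawing.

A: The labelled reaction is `C[CH2:2][CH2:3][N:7](O)[N:6]=O>>O[N:7]=[CH2:3].C[CH2:2][N:6]=O`. C2-N6 forms. C3-C2 breaks, and N7-N6 breaks. C3-N7 rises to a double bond. The reacting atoms C2, C3, N7 and N6 form a ring of four atoms at the saddle point.

B: What did the forecaster make of the height of the barrier?

A: The forecaster reasoned that a four-centre alkyl shift of this kind is unfavourable by orbital symmetry. It reasoned that a strong carbon-carbon bond and the nitrogen-nitrogen bond would both have to stretch while the new bonds were only partly made. A high barrier was therefore expected.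

B: Were the two sides of the ring thought equally hard?

A: The forecaster judged the nitrogen-nitrogen bond to be weak, and it expected the hydroxyl group on N7 to help the nitrogen side give. The forecaster reasoned that the carbon side would be the hard part, since it thought the carbon-carbon bond strong and the migrating primary carbon unsupported by any substituent.

B: And the look of the transition state?

A: The forecaster argued that the products would not be stable enough to pull the saddle point toward the reactant. A central transition state was expected. The nitrogen-nitrogen bond should be well stretched there, and the new carbon-nitrogen bond should still be long.

B: Good. Now the geometry from the calculation.

A: The calculation gives lengths of 2.30 Å for C2-N6 and 2.22 Å for C3-C2 and 1.97 Å for N7-N6 at the transition state.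

B: Lengths alone tell me little about bonding. What do the bond orders mean here?

A: A word on definitions: the charges are IAO charges and the bond orders are of Wiberg's kind, in the IAO basis, at B3LYP-D3(BJ)/def2-SVP on the data set's geometries. The calculation then gives a C2-N6 bond order of 0.34 at the transition state and a C3-N7 bond order of 1.37. For the two breaking bonds, the bond order of C3-C2 at the transition state, 0.41, and that of N7-N6, 0.42, are about the same.

B: How far has each bond come?

A: On the forming bond: C2-N6 has made 33% of its change in bond order at the transition state. On the breaking ones: C3-C2 has made 59% of its change in bond order, and N7-N6 has made 67% of its change in bond order. Set beside the forming bond, at the transition state, C3-C2 is further along than C2-N6, and at the transition state, C2-N6 is less advanced than N7-N6.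

B: And over the whole ring?

A: The calculation says that on average the three forming and breaking bonds stand at 53% of their change in bond order at the transition state, and it gives a synchronicity of 0.81 at the transition state.

B: Then the energies. State the convention.

A: For what comes next, barriers are counted from the reactant as the data set optimised it on its own; unless something else is named they are given in electronic energy, in the gas phase, at B3LYP-D3/TZVP. The energies are the RGD1 data set's own, at B3LYP-D3/TZVP; the set assigned the saddle point to this reaction with a trained classifier and reports no path followed from it at a DFT level; bond orders and charges are ours, at B3LYP-D3(BJ)/def2-SVP on the data set's geometries.

B: How high is it?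

A: The calculation gives a 73.3 kcal/mol barrier in electronic energy at B3LYP-D3/TZVP in the gas phase (above the reactant as the data set optimised it on its own).

B: And the two sides against each other?

A: The calculation gives a reaction energy of 25.4 kcal/mol in electronic energy at B3LYP-D3/TZVP in the gas phase (between the molecules of the two sides, each as the data set optimised it on its own). For the back reaction it gives a reverse barrier of 47.8 kcal/mol in electronic energy at B3LYP-D3/TZVP in the gas phase (above the separate products, each as the data set optimised it on its own).

B: Now guess by guess. The barrier?

A: On the barrier: the blind forecast of 55.0 kcal/mol for the barrier in electronic energy at B3LYP-D3/TZVP in the gas phase (above the reactant as the data set optimised it on its own) came out 18.3 kcal/mol too low.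

B: The place of the saddle point?

A: On that, the blind forecast that the transition state would be central holds: the transition state is central.

B: The forming bond?

A: On its length: the blind forecast of 2.10 Å for C2-N6 at the transition state came out 0.20 Å too short.

B: And the nitrogen-nitrogen bond?

A: On its length: the forecast of 1.95 Å for N7-N6 came out 0.02 Å too short, which counts as a hit.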